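Question: how high is the barrier of the cycloaddition of `C=C/C=C\Cl` with `CC1=CCCC1=O`, and what does that figure depend on?

Start from the drawn structures. In `Cl/[CH:4]=[CH:8]\[CH:9]=[CH2:7]` the four-carbon chain runs C4, C8, C9, C7; C4 bears the chlorine and C7 is an unsubstituted methylene end. In `C[C:6]1=[CH:2]CCC1=O` the ring double bond joins C6 and C2; C6 bears a methyl group and the carbonyl carbon, while C2 bears one hydrogen and a ring methylene. The new bonds C7-C2 and C4-C6 form. C7-C9, C8-C4 and C2-C6 each drop to a single bond, and C9-C8 rises to a double bond. The product is `C[C@:6]12C(=O)CC[C@H:2]1[CH2:7][CH:9]=[CH:8][C@H:4]2Cl`, in which C6 has four carbon neighbours. The reacting atoms form a ring of six atoms at the transition state, and its shape is exo.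

The forecaster reasoned that the chlorine on C4 would pull electron density out of the diene and so raise the barrier. It reasoned that the cis placing of the chlorine should make the reactive shape of the diene harder to reach. The forecaster expected the making of a quaternary centre at C6 to add to the cost. For the reaction energy, the forecaster argued that trading two pi bonds for two sigma bonds should release much energy. It thought that the lost enone conjugation, the ring fusion and the allylic chloride would take some of that release back.

Now the convention: barriers are counted from the separated molecules; unless something else is named they are given in electronic energy, in the gas phase, at ωB97M-V/def2-TZVP//B3LYP-D3(BJ)/def2-SVP. For the saddle point the calculation finds a 29.4 kcal/mol barrier in electronic energy above the separated molecules at ωB97M-V/def2-TZVP//B3LYP-D3(BJ)/def2-SVP in the gas phase. The blind forecast of 25.5 kcal/mol for the barrier in electronic energy above the separated molecules at ωB97M-V/def2-TZVP//B3LYP-D3(BJ)/def2-SVP in the gas phase came out 3.9 kcal/mol too low. The product side lies at a -38.2 kcal/mol reaction energy in electronic energy between the separate, relaxed molecules of the two sides at ωB97M-V/def2-TZVP//B3LYP-D3(BJ)/def2-SVP in the gas phase. On this quantity, the blind forecast of -33.0 kcal/mol for the reaction energy in electronic energy between the separate, relaxed molecules of the two sides at ωB97M-V/def2-TZVP//B3LYP-D3(BJ)/def2-SVP in the gas phase came out 5.2 kcal/mol too high.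

The same saddle point carries other figures as well: keeping the structures of the saddle point and of the minima on both sides as B3LYP-D3(BJ)/def2-SVP gave them, the barrier in electronic energy above the separated molecules in the gas phase is 21.5 kcal/mol at B3LYP-D3(BJ)/def2-SVP, 26.7 kcal/mol at B3LYP-D3(BJ)/def2-TZVP, 28.8 kcal/mol at M06-2X/def2-TZVP, 24.6 kcal/mol at PBE0-D3(BJ)/def2-TZVP and 29.4 kcal/mol at ωB97M-V/def2-TZVP. Each shift can be stated against the level of the geometry. Set against B3LYP-D3(BJ)/def2-SVP, PBE0-D3(BJ)/def2-TZVP//B3LYP-D3(BJ)/def2-SVP raises the barrier, counted from the separated molecules, by 3.1 kcal/mol, both in electronic energy in the gas phase. Set against B3LYP-D3(BJ)/def2-SVP, B3LYP-D3(BJ)/def2-TZVP//B3LYP-D3(BJ)/def2-SVP raises the barrier, counted from the separated molecules, by 5.2 kcal/mol, both in electronic energy in the gas phase. Set against B3LYP-D3(BJ)/def2-SVP, M06-2X/def2-TZVP//B3LYP-D3(BJ)/def2-SVP raises the barrier, counted from the separated molecules, by 7.3 kcal/mol, both in electronic energy in the gas phase.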